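Which bonds have to be made and broken in `Cc1ccc([C:5]2=[CH:4][CH:6]=[CH:2][C@@:3]2(C)[CH:1]=O)cc1>>Cc1ccc([C:5]2=[C:3](C)[C@H:2]([CH:1]=O)[CH:6]=[CH:4]2)cc1`, and what is the barrier of this step in two kinds of calculation?

The step drawn here, read from left to right, is a [1,5]-sigmatropic shift of an acyl group around a cyclopentadiene ring.

The bond to be made is C1-C2 and the bond to be broken is C1-C3. C1 is the carbon of a formyl group, with one hydrogen and a double bond to oxygen. The reactant is a cyclopentadiene whose five ring atoms run C3, C5, C4, C6, C2 and back to C3. C3 is its one saturated ring atom and a stereocentre: it bears a methyl group and the formyl group, and its ring neighbours are C2 and C5. C5 bears a para-tolyl group and has a double bond to C4. C4 has a single bond to C6, and C6 has a double bond to C2. C4, C6 and C2 each carry one hydrogen. The formyl group keeps its hydrogen and its double bond to oxygen on both sides of the arrow, and the para-tolyl ring and both methyl groups stay as drawn. The remaining changes lie in the five-membered ring. C3-C5 rises to a double bond and C6-C4 rises to a double bond, while C2-C6 drops to a single bond and C4-C5 drops to a single bond. The product is again a cyclopentadiene, with new double bonds C3-C5 and C6-C4. Its one saturated ring atom and stereocentre is C2, which now bears the formyl group and its one hydrogen, and C3 now carries its methyl group on a double-bonded carbon.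

Gas phase, electronic energies, barriers from the reactant at its lowest located minimum; the geometries come from B3LYP-D3(BJ)/def2-SVP. This step's barrier reads 14.0 kcal/mol at M06-2X/def2-TZVP and 15.5 kcal/mol at ωB97M-V/def2-TZVP, a move by +1.5 kcal/mol. Over 136 steps of the class, computed alike, that change has a median of +1.6 kcal/mol; its middle eight tenths run from +1.2 kcal/mol to +1.9 kcal/mol: this step lies inside that span. In eight of ten or more of these steps the class's median, added to the barrier at M06-2X/def2-TZVP, gave the barrier at ωB97M-V/def2-TZVP to within 0.4 kcal/mol: on a next step of the class computed alike allow for that much. For this step too the sum came within the allowance: 15.6 kcal/mol, 0.1 kcal/mol from its barrier at ωB97M-V/def2-TZVP; without the median added the miss is 1.5 kcal/mol; this step is itself among the 136 steps counted.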